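`Clc1ccc([C:3](=[O:9])[SiH3:2])cc1>>Clc1ccc([C:3][O:9][SiH3:2])cc1`

`c1coc([C:3](=[O:9])[SiH3:2])n1>>c1coc([C:3][O:9][SiH3:2])n1`

The two reactions drawn here belong to one class: read from left to right, each is a 1,2-shift of silicon from carbon to oxygen in an acylsilane.

A single group separates the two structures: the ring on C3, a 4-chlorophenyl ring in the 4-chlorophenyl member and an oxazol-2-yl ring in the oxazol-2-yl member. The remainder of each reactant is the same, with C3 joined to O9 by a double bond and to Si2 by a single bond, and with three hydrogens on the silicon. The ring of the 4-chlorophenyl member has six carbon atoms and carries a chlorine atom opposite the point of attachment. The ring of the oxazol-2-yl member has five atoms, and its attachment carbon stands between the ring oxygen and the ring nitrogen. In both reactions the Si2-O9 bond forms and the Si2-C3 bond breaks, so the silyl group passes from C3 to O9, and C3-O9 drops to a single bond. The varied ring is bonded directly to C3 on both sides of the arrow, and C3 is an atom that loses a bond. No ring bond is drawn as changing. Each product is a siloxycarbene: C3 has two bonds as drawn, one to the ring and one to O9, and O9 carries the silyl group.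

At 1.0 kcal/mol or less a gap counts as too close to call; electronic energy and the gas phase apply to every barrier here; the geometries come from B3LYP-D3(BJ)/def2-SVP for both levels; a barrier means, for both members, the height above the reactant at its lowest located minimum. At B3LYP/def2-SVP one finds a barrier of 33.5 kcal/mol for the 4-chlorophenyl member and of 38.4 kcal/mol for the oxazol-2-yl member; the 4-chlorophenyl member's is the lower by 4.9 kcal/mol. At B3LYP-D3(BJ)/def2-SVP the calculation gives 34.9 kcal/mol for the 4-chlorophenyl member and 39.4 kcal/mol for the oxazol-2-yl member; the 4-chlorophenyl member's is the lower by 4.5 kcal/mol. The change from B3LYP/def2-SVP to B3LYP-D3(BJ)/def2-SVP moves the 4-chlorophenyl member's barrier by +1.4 kcal/mol and the oxazol-2-yl member's by +1.0 kcal/mol; the oxazol-2-yl member's barrier less the 4-chlorophenyl member's makes a gap of +4.9 kcal/mol before the change and of +4.5 kcal/mol after, a move of 0.4 kcal/mol. Among 98 counted pairs that 80 reactions of the class form, the same change of level moves a barrier by 1.6 kcal/mol in the median and a pair's gap by 0.3 kcal/mol, sizes without sign; eight of ten gaps move by 0.5 kcal/mol or less; where the gap is called at B3LYP/def2-SVP, in 61 pairs, the order holds at B3LYP-D3(BJ)/def2-SVP in 56, turns in none and is too close to call in 5; the count takes in this pair too. Should a further pair of this class come up, what the gap is at B3LYP/def2-SVP serves as the estimate at B3LYP-D3(BJ)/def2-SVP, and eight of ten stay within 0.5 kcal/mol of that; the barriers themselves move at least twice as far: 1.6 kcal/mol in the median against 0.3 kcal/mol; how true either level is lies outside these numbers. This pair's gap moves by 0.4 kcal/mol, within the allowance of 0.5 kcal/mol; the 4-chlorophenyl member has the lower barrier at B3LYP/def2-SVP and at B3LYP-D3(BJ)/def2-SVP alike: the order holds.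

How often such an estimate holds was counted on some computed cases of the class; for further cases it may hold less often.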